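I take nothing on trust, so I begin at the reactant end of the path, with two separate molecules and the drawing that joins them: `c1ccc([N-:1][N+:2]#[CH:8])cc1.COC(=O)[C:3]#[N:4]>>COC(=O)[c:3]1[n:1](-c2ccccc2)[n:2][cH:8][n:4]1`. As drawn, from left to right, this step is a 1,3-dipolar cycloaddition of a nitrile imine to a nitrile.

One molecule is `c1ccc([N-:1][N+:2]#[CH:8])cc1`. In it N1 carries the phenyl ring and a formal negative charge, N2 carries a formal positive charge and sits between N1 and C8, and C8 holds one hydrogen and a triple bond to N2. The other molecule is `COC(=O)[C:3]#[N:4]`, in which C3 carries the ester group and a triple bond to N4. At this end C8 has no bond to N4, and N1 has no bond to C3.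

The drawn product is `COC(=O)[c:3]1[n:1](-c2ccccc2)[n:2][cH:8][n:4]1`. It contains a five-membered ring. I walk round it atom by atom to check the drawing: C3 to N1, N1 to N2, N2 to C8, C8 to N4, and N4 back to C3. The phenyl ring is still on N1, the ester group is still on C3, and C8 still has its hydrogen. Two bonds form, C8-N4 and N1-C3, and each of them ties one molecule to the other.

Energies and distances I accept from the calculation alone. The level is B3LYP-D3(BJ)/def2-SVP in the gas phase and the energies are given in electronic energy, unless something else is named; a barrier is counted from the complex of the two partners. By bond order is meant the Wiberg bond order in the IAO basis, by charge the IAO charge.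

Now to the atoms at the ends of the two new bonds. How far apart are C8 and N4, and N1 and C3, near the start of the stretch in which the bonds change? 3% into the stretch of the path in which the bonds change, the electronic energy at B3LYP-D3(BJ)/def2-SVP in the gas phase stands at 5.9 kcal/mol above the complex of the two partners; C8-N4 is 2.44 Å long (bond order 0.09), N1-C3 is 2.53 Å long (0.07).

C8 and N1 are the atoms to keep watching. Where on the path does the transition state lie? The transition state lies at 26% of the stretch of the path in which the bonds change. And how far have the bond changes come at that spot? Judged by how far the bond changes have come at the transition state, 18% on average (under 40% early, over 60% late), the transition state is early; the per cent of the stretch says where it lies on the way, which is another measure. How high is the barrier? The climb comes out as a 9.4 kcal/mol barrier in electronic energy above the complex of the two partners at B3LYP-D3(BJ)/def2-SVP in the gas phase. Beside it stands an 11.9 kcal/mol barrier in electronic energy above the complex of the two partners at ωB97M-V/def2-TZVP//B3LYP-D3(BJ)/def2-SVP in the gas phase. The path has a single stage.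

Back to the atoms themselves: what have C8-N4 and N1-C3 become beyond the transition state? 75% into the stretch of the path in which the bonds change, the electronic energy at B3LYP-D3(BJ)/def2-SVP in the gas phase stands at 30.6 kcal/mol below the complex of the two partners; C8-N4 is 1.42 Å long (bond order 1.13), N1-C3 is 1.81 Å long (0.79). At 75% of that stretch the path is not yet at its end: the energy there lies 43.0 kcal/mol above the minimum at the product end of the path. The calculation gives a reaction energy of -73.6 kcal/mol in electronic energy between the minima at the two ends of the path at B3LYP-D3(BJ)/def2-SVP in the gas phase.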